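A: Take this drawing: `Cc1cc(-c2ccc(C#N)cc2)c[n:7][c:2]1[N:1]=[N+:9]=[N-:8]>>Cc1cc(-c2ccc(C#N)cc2)c[n:7]2[c:2]1[n:1][n:9][n:8]2`. The forecaster thought that the terminal azide nitrogen N8 would close onto the ring nitrogen N7.

B: The step drawn here, read from left to right, is an azide-tetrazole ring closure.

B: What can be read off the drawing itself?

A: The azide chain N1, N9, N8 hangs on C2, and C2 is bonded to N7. The methyl group stands on the other ring neighbour of C2. The cyanophenyl group stands on the ring carbon two bonds from N7. The bond N7-N8 forms in this step. The product carries a five-membered ring of four nitrogens and one carbon, fused to the six-membered ring.

B: What did that suggest for the height of the climb?

A: The forecaster assumed that the azide would have to lie in the pyridine plane and point toward N7. It reasoned that the lowest reactant minimum would likely have the azide turned away from N7. The barrier from that minimum should then include a cost for rotation on top of the closure itself.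

B: And the substituents?

A: The forecaster judged that the methyl group would have little effect. It reasoned that the cyanophenyl group would draw electron density from N7 and would make N7 a poorer partner. That should push the barrier up somewhat against a plain azidopyridine.

B: And the saddle point?

A: The forecaster expected the N7-N8 separation there to lie between its values in the planar reactant and in the tetrazole. The geometric change and the electron reorganization should both stand about midway at that point. The forecaster concluded that the transition state would be central.

B: Now the calculation. How high is the climb?

A: Unless something else is named, barriers are counted from the reactant at its lowest located minimum and given in electronic energy, in the gas phase, at ωB97M-V/def2-TZVP//B3LYP-D3(BJ)/def2-SVP. The closure carries a barrier that comes to 19.9 kcal/mol in electronic energy above the reactant at its lowest located minimum at ωB97M-V/def2-TZVP//B3LYP-D3(BJ)/def2-SVP in the gas phase. The blind forecast of 20.0 kcal/mol for the barrier in electronic energy above the reactant at its lowest located minimum at ωB97M-V/def2-TZVP//B3LYP-D3(BJ)/def2-SVP in the gas phase proved 0.1 kcal/mol too high, which counts as a hit.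

B: And the far end of the step?

A: The ring closure comes with a reaction energy that comes to -4.7 kcal/mol in electronic energy between the reactant and the product, each at its lowest located minimum at ωB97M-V/def2-TZVP//B3LYP-D3(BJ)/def2-SVP in the gas phase.

B: Which distance locates the saddle point?

A: The optimised structures give an N7-N8 distance of 1.35 Å at the product end of the path and an N7-N8 distance of 1.98 Å at the transition state. The forecast of 2.05 Å for N7-N8 proved 0.07 Å too long, which counts as a hit.

B: And the bonding at that point?

A: By bond order is meant the Wiberg bond order in the IAO basis, by charge the IAO charge, at B3LYP-D3(BJ)/def2-SVP. Along the path the bonds change in one stage. The calculation assigns a charge of -0.31 e on N7 at the reactant end of the path and a charge of -0.17 e on N7 at the transition state. The terminal azide nitrogen has a charge of -0.12 e on N8 at the reactant end of the path and a charge of -0.07 e on N8 at the transition state. The saddle point carries N7-N8 with a bond order of 0.45, alongside C2-N1 with a bond order of 1.19 and N9-N8 with a bond order of 2.10. N7-N8 has covered 37% of the way to its product bond order. The blind forecast that the transition state would be central does not hold: the transition state is early.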